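Reading off `C[C:3]1=[CH:9][C@@H:10]2[N:8]=[N:5][C@@:1]1(CO)[N:6]=[N:4]2>>C[c:3]1[c:1](CO)[n:5][n:8][cH:10][cH:9]1.[N:4]#[N:6]`: the hydroxymethyl group sits on C1, the methyl group on its neighbour C3, and C10 carries a single hydrogen, as does C9. As drawn, from left to right, this step is a retro-Diels-Alder loss of dinitrogen from the bicyclic adduct of an azine and an alkyne.

The reactant `C[C:3]1=[CH:9][C@H:10]2[N:4]=[N:6][C@:1]1(CO)[N:5]=[N:8]2` is a bicycle with bridgeheads C1 and C10, and three two-atom bridges link them: the C3-C9 double bond, the N8-N5 double bond and the N6-N4 double bond. N5 is bonded to C1 and N8 to C10, while N6 is bonded to C1 and N4 to C10.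

Two molecules stand on the product side. `C[c:3]1[cH:9][cH:10][n:8][n:5][c:1]1CO` is a pyridazine, a single ring of six atoms that runs C1, N5, N8, C10, C9, C3, with the hydroxymethyl group and the methyl group on neighbouring carbons. `[N:4]#[N:6]` is dinitrogen, made of N4 and N6.

C1-N6 breaks and N4-C10 breaks. No pair of atoms that stands apart in the adduct is bonded on the product side. N6-N4, double in the adduct, is the triple bond of dinitrogen. C1-N5, C10-N8, C1-C3 and C10-C9, single in the adduct, gain double-bond character as ring bonds of the pyridazine. N8-N5 and C3-C9, drawn double in the adduct, are ring bonds of the pyridazine too.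

One set of geometries, optimised at B3LYP-D3(BJ)/def2-SVP, serves both levels; by reaction energy is meant the difference between the separate, relaxed molecules of the two sides; the energies are electronic, in the gas phase. This step's reaction energy reads -62.1 kcal/mol at M06-2X/def2-TZVP and -60.5 kcal/mol at ωB97M-V/def2-TZVP; the shift is +1.6 kcal/mol. Among the 54 steps counted for this class, the same change of level shifts the reaction energy by +2.0 kcal/mol in the median, by +1.7 kcal/mol to +2.2 kcal/mol in eight of ten; this step, one of those counted, lies under that span. As to a further step of the class, add 2.0 kcal/mol to its reaction energy at M06-2X/def2-TZVP to estimate the one at ωB97M-V/def2-TZVP, with a margin of 0.3 kcal/mol, as far as that span reaches from the median; the margin tells how well the one level can stand in for the other in this class, not how accurate either is. On this step: -62.1 kcal/mol plus 2.0 kcal/mol gives -60.1 kcal/mol; the calculation at ωB97M-V/def2-TZVP has -60.5 kcal/mol, a gap of 0.4 kcal/mol, outside the margin; if the 2.0 kcal/mol is left out, the gap comes to 1.6 kcal/mol.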